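`COc1ccc([N:2]=[N+:8]=[N-:3])cc1.C/[CH:9]=[CH:7]/C=O`

Student: What happens between these two molecules, how high is the barrier, and what does the transition state look like?

Tutor: Let us begin where somebody without a computer begins. On seeing the structures, the forecaster thought of a ring closure in a single transition state, with both new bonds made in it. The forecaster reasoned that the molecule with the three nitrogens would mainly give electrons and that the aldehyde partner would take them. It reasoned that the methoxyphenyl group should gather the giving character on N2, the nitrogen that carries the ring. It thought that the aldehyde group would pull density from C9 and make that carbon the most willing to accept. From this pairing the forecaster expected N2-C9 to be the shorter contact at the transition state, and it expected N3-C7 to stay longer. The methyl group on C9 was expected to temper that difference, and the forecaster thought that it would not invert it. On the energy, the forecaster argued that conjugation of the alkene with the carbonyl group should ease the climb, while it expected the distortion of both partners to keep it costly. The forecaster judged that a start from the complex of the two partners would leave a part of the cost of association already paid. Finally, the forecaster pictured forming bonds still short of their final lengths and an alkene only partly bent, and it guessed a central transition state.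

Now to what the structures themselves say. The whole change is `COc1ccc([N:2]=[N+:8]=[N-:3])cc1.C/[CH:9]=[CH:7]/C=O>>COc1ccc([N:2]2[N:8]=[N:3][C@@H:7](C=O)[C@@H:9]2C)cc1`. For the names, partner A is `COc1ccc([N:2]=[N+:8]=[N-:3])cc1`, which bears N2, N3 and N8, and partner B is `C/[CH:9]=[CH:7]/C=O`, which bears C7 and C9. N2 carries the methoxyphenyl ring, N8 is the middle nitrogen and N3 the terminal one. C9 bears the methyl group and C7 the aldehyde group. The bond N2-C9 forms and the bond N3-C7 forms, so the product `COc1ccc(N2N=N[C@@H](C=O)[C@@H]2C)cc1` holds a ring of five atoms. At the saddle point the reacting atoms likewise form a ring of five, with the aldehyde carbonyl group s-cis to the reacting C7-C9 double bond, and the path has a single stage.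

Take the geometry one bond at a time. The optimised saddle point has an N2-C9 distance of 1.99 Å at the transition state, against an N2-C9 distance of 1.48 Å at the product end of the path. On this contact, the blind forecast of 2.15 Å for N2-C9 at the transition state came out 0.16 Å too long. The other contact comes out with an N3-C7 distance of 2.25 Å, and it ends with an N3-C7 distance of 1.48 Å at the product end of the path. The blind forecast of 2.35 Å for N3-C7 at the transition state came out 0.10 Å too long, which counts as a hit.

Next comes the question of how far the bonding has come. A word on definitions: charges are IAO charges and bond orders are Wiberg bond orders in the IAO basis, at B3LYP-D3(BJ)/def2-SVP. In these terms N2-C9 has covered 44% of the way to its product bond order at the transition state, and N3-C7 has covered 31% of the way to its product bond order. The calculation adds that on average the two forming bonds stand at 38% of their change in bond order. As for the place of the saddle point along the path, the blind forecast that the transition state would be central does not hold: the transition state is early.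

Only now do we need energies, and their convention must be fixed: what follows is free energy (low modes after Grimme, 1 atm) at ωB97M-V/def2-TZVP on geometries from B3LYP-D3(BJ)/def2-SVP in the gas phase wherever nothing else is named, with each barrier counted from the complex of the two partners. What bending the partners costs is split up in the calculation: the 22.9 kcal/mol of electronic energy to distort partner A, the 10.0 kcal/mol of electronic energy to distort partner B and the electronic interaction energy of -21.9 kcal/mol between them add up to the barrier of 11.0 kcal/mol in electronic energy above the separated molecules at B3LYP-D3(BJ)/def2-SVP in the gas phase. The end of the path lies at a reaction energy of -15.0 kcal/mol in free energy (low modes after Grimme, 1 atm) between the minima at the two ends of the path at ωB97M-V/def2-TZVP//B3LYP-D3(BJ)/def2-SVP in the gas phase. The climb you asked about is a barrier of 23.3 kcal/mol in free energy (low modes after Grimme, 1 atm) above the complex of the two partners at ωB97M-V/def2-TZVP//B3LYP-D3(BJ)/def2-SVP in the gas phase. Regarding that height, the blind forecast of 23.5 kcal/mol for the barrier in free energy (low modes after Grimme, 1 atm) above the complex of the two partners at ωB97M-V/def2-TZVP//B3LYP-D3(BJ)/def2-SVP in the gas phase came out 0.2 kcal/mol too high, which counts as a hit.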